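Look first at the two partners as drawn. The dipole is `[CH2:1]=[NH+:3][CH2-:2]`: C1 and C2 are bare methylene ends with only hydrogen on them, N3 between them carries one hydrogen and the formal positive charge, and the formal negative charge stands on C2. Its partner is the alkene `C[C:9](C(F)F)=[CH2:8]`. What sits on its reacting atoms? C8 is a bare methylene end, while C9 carries two groups, a methyl group and a difluoromethyl group. So all the substitution around the reacting atoms stands on one carbon.

Now put the partners together: `[CH2:1]=[NH+:3][CH2-:2].C[C:9](C(F)F)=[CH2:8]>>C[C@:9]1(C(F)F)[CH2:2][NH:3][CH2:1][CH2:8]1`. Two bonds form, C1-C8 and C2-C9. The drawn structures also tell you that C1-N3 drops to a single bond and that C8-C9 drops to a single bond. What comes out is `C[C@@:9]1(C(F)F)[CH2:8][CH2:1][NH:3][CH2:2]1`, a ring of five atoms with N3 in it and with C9 still bearing its methyl group and its difluoromethyl group.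

So where is the fork? You will look for it in vain among the bonds, for both paths form C1-C8 and C2-C9 and both end in the same product. The paths go by two names, endo and exo, and the methyl group is the reference group for these names.

What might you foresee from the structures alone? The forecaster reasoned that the bare ends of the dipole would leave few contacts to tell the two paths apart. It thought that a carbon bearing fluorines would offer no pi system to the dipole. The forecaster judged that the size of the difluoromethyl group would count for slightly more than a weak contact between a fluorine and the hydrogen on N3. The forecaster expected that the two transition states would lie close in energy and that the exo path would lie slightly below the endo path.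

Energies come in at this point, and unless something else is named, an energy here is an electronic energy at ωB97M-V/def2-TZVP on geometries from B3LYP-D3(BJ)/def2-SVP in the gas phase and a barrier is counted from the separated molecules. On the two barriers, the blind forecast that the exo path would have the lower barrier holds: the barrier in electronic energy above the separated molecules at ωB97M-V/def2-TZVP//B3LYP-D3(BJ)/def2-SVP in the gas phase on the endo path, -0.6 kcal/mol, is higher than that on the exo path, -2.1 kcal/mol. The blind forecast of 0.8 kcal/mol for the gap by which the exo path would lie below the other, both barriers taken in electronic energy above the separated molecules at ωB97M-V/def2-TZVP//B3LYP-D3(BJ)/def2-SVP in the gas phase, came out 0.7 kcal/mol too small, which counts as a hit.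

Where does that leave the fork? The exo path is favoured over the endo path, of the paths computed, and the barrier in electronic energy above the separated molecules at ωB97M-V/def2-TZVP//B3LYP-D3(BJ)/def2-SVP in the gas phase of the endo path lies 1.5 kcal/mol above that of the exo path.

Now the transition states themselves, and first a convention: bond orders are Wiberg bond orders in the IAO basis and charges are IAO charges, at B3LYP-D3(BJ)/def2-SVP. The transition state is early in both paths. Take the endo path: C1-C8 and C2-C9 are about equally far along at the endo transition state. Turn to the exo path, and C1-C8 and C2-C9 are about equally far along at the exo transition state. Set side by side, the two paths are about the same in the share of its change in bond order that C1-C8 has made, the share of its change in bond order that C2-C9 has made, the charge on C1, the charge on C8 and the charge on C9, all at the transition state.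

Which atom have we left out? It is C2, the end of the dipole that bonds to C9. At that carbon, the charge on C2 at the endo transition state, -0.29 e, is more positive than that at the exo transition state, -0.32 e.

And the other end of the paths, the finished ring? The reaction energy in electronic energy between the separate, relaxed molecules of the two sides at ωB97M-V/def2-TZVP//B3LYP-D3(BJ)/def2-SVP in the gas phase on the exo path, -74.5 kcal/mol, and that on the endo path, -74.3 kcal/mol, are about the same.

How far does the gap hang on the method? The barrier in electronic energy above the separated molecules at B3LYP-D3(BJ)/def2-SVP in the gas phase on the exo path, -4.8 kcal/mol, is lower than that on the endo path, -3.3 kcal/mol.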